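`C[C:6]1=[CH:2][CH2:1][C:10](c2cccc(F)c2)=[CH:3][CH2:4]1`

In the ring as drawn, the saturated carbons C1 and C4 each carry two hydrogens. C10, joined to C1, bears the fluorophenyl ring, and C6, joined to C4, bears the methyl group. The step reads `C[C:6]1=[CH:2][CH2:1][C:10](c2cccc(F)c2)=[CH:3][CH2:4]1>>C[c:6]1[cH:2][cH:1][c:10](-c2cccc(F)c2)[cH:3][cH:4]1.[H][H]`. As drawn, from left to right, this step is a loss of dihydrogen from a cyclohexa-1,4-diene to an arene. What must change can be read from the drawing: the C1-H1 and C4-H4 bonds break and the H1-H4 bond forms.

What can be said of the energy from the structures alone? The forecaster reasoned that the gain from closing the aromatic ring would roughly pay for trading two carbon-hydrogen bonds for one hydrogen-hydrogen bond. It expected the products to end close to the reactant and slightly below it. The forecaster reasoned that both carbon-hydrogen bonds would have to be substantially broken before that gain could arrive. It assumed that the methyl and fluorophenyl groups would tune this only mildly because it mistakenly took them to stand remote from the reacting hydrogens, though they sit on the carbons next to C4 and C1.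

A claim like that needs a number, and a number needs a convention. Energies are given in electronic energy at ωB97M-V/def2-TZVP//B3LYP-D3(BJ)/def2-SVP in the gas phase, unless something else is named, and a barrier is counted from the reactant at its lowest located minimum.

How high, then, is the saddle point? The calculation gives a barrier of 50.1 kcal/mol in electronic energy above the reactant at its lowest located minimum at ωB97M-V/def2-TZVP//B3LYP-D3(BJ)/def2-SVP in the gas phase. The blind forecast of 48.0 kcal/mol for the barrier in electronic energy above the reactant at its lowest located minimum at ωB97M-V/def2-TZVP//B3LYP-D3(BJ)/def2-SVP in the gas phase came out 2.1 kcal/mol too low.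

What does the bare electronic energy leave out? Zero-point energy is the vibrational energy that every molecule retains even in its lowest vibrational state. With that term included, the saddle point carries a barrier of 45.4 kcal/mol in electronic energy with zero-point energy above the reactant at its lowest located minimum at ωB97M-V/def2-TZVP//B3LYP-D3(BJ)/def2-SVP in the gas phase. Is heat content the next thing to ask about? Enthalpy brings a barrier of 44.9 kcal/mol in enthalpy above the reactant at its lowest located minimum at ωB97M-V/def2-TZVP//B3LYP-D3(BJ)/def2-SVP in the gas phase. Free energy comes next, with a barrier of 46.0 kcal/mol in free energy (harmonic, 1 atm) above the reactant at its lowest located minimum at ωB97M-V/def2-TZVP//B3LYP-D3(BJ)/def2-SVP in the gas phase. Does the standard state matter here? The other choice gives a barrier of 46.0 kcal/mol in free energy (harmonic, 1 M) above the reactant at its lowest located minimum at ωB97M-V/def2-TZVP//B3LYP-D3(BJ)/def2-SVP in the gas phase. And what of the low modes? Their separate treatment yields a barrier of 45.8 kcal/mol in free energy (low modes after Grimme, 1 atm) above the reactant at its lowest located minimum at ωB97M-V/def2-TZVP//B3LYP-D3(BJ)/def2-SVP in the gas phase. Changing the standard state once again leaves a barrier of 45.8 kcal/mol in free energy (low modes after Grimme, 1 M) above the reactant at its lowest located minimum at ωB97M-V/def2-TZVP//B3LYP-D3(BJ)/def2-SVP in the gas phase.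

Where does the step lead? The path ends with a reaction energy of 0.6 kcal/mol in electronic energy between the minima at the two ends of the path at ωB97M-V/def2-TZVP//B3LYP-D3(BJ)/def2-SVP in the gas phase. The geometry calculation gives a reaction energy of -1.6 kcal/mol in electronic energy between the minima at the two ends of the path at B3LYP-D3(BJ)/def2-SVP in the gas phase. Full separation brings a reaction energy of 2.1 kcal/mol in electronic energy between the separate, relaxed molecules of the two sides at ωB97M-V/def2-TZVP//B3LYP-D3(BJ)/def2-SVP in the gas phase. The blind forecast of -2.0 kcal/mol for the reaction energy in electronic energy between the separate, relaxed molecules of the two sides at ωB97M-V/def2-TZVP//B3LYP-D3(BJ)/def2-SVP in the gas phase came out 4.1 kcal/mol too low.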